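`O=[C:9]=[C:4](F)F.C[Si](C)(C)OC[C:3]#[CH:2]`

Two fluorine atoms sit on C4 of the ketene `O=[C:9]=[C:4](F)F`, and C4 is doubly bonded to C9, which in turn carries the oxygen of the carbonyl group. Besides that oxygen, C9 bears no substituent. Besides its bond to C9, C4 bears only the two fluorines. In the alkyne `C[Si](C)(C)OC[C:3]#[CH:2]`, C2 is the terminal carbon and holds one hydrogen. C3, its partner in the triple bond, holds a methylene group, and this methylene group is joined through an oxygen to a silicon atom with three methyl groups.

The step as drawn joins the two molecules: `O=[C:9]=[C:4](F)F.C[Si](C)(C)OC[C:3]#[CH:2]>>C[Si](C)(C)OC[C:3]1=[CH:2][C:4](F)(F)[C:9]1=O`. As drawn, from left to right, this step is a [2+2] cycloaddition of a ketene with an alkyne to a cyclobutenone.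

Two bonds form, C4-C2 and C9-C3. C4-C9 drops to a single bond. The triple bond C3-C2 appears as a double bond in the new ring. The drawn ring has four members. The two fluorine atoms now sit on a ring carbon next to the carbonyl carbon, and the side chain with the silicon atom is drawn alike on both sides.

A word on the numbers comes next. What follows is electronic energy at B3LYP-D3(BJ)/def2-SVP in the gas phase, with each barrier counted from the complex of the two partners, wherever nothing else is named. By bond order is meant the Wiberg bond order in the IAO basis, by charge the IAO charge.

The bonds to watch are C4-C2 and C9-C3, and in the calculation at 2% of the stretch of the path in which the bonds change, the electronic energy at B3LYP-D3(BJ)/def2-SVP in the gas phase is 6.6 kcal/mol above the complex of the two partners, with C4-C2 at 2.95 Å (bond order 0.02), C9-C3 at 2.39 Å (0.10).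

The path runs in one stage. Where on this path does the transition state lie? The transition state comes at 18% of the stretch of the path in which the bonds change. How high does it stand? The climb comes out as a barrier that comes to 9.6 kcal/mol above the complex of the two partners, in electronic energy at B3LYP-D3(BJ)/def2-SVP in the gas phase. Beside it stands a barrier that comes to 11.3 kcal/mol above the complex of the two partners, in electronic energy at ωB97M-V/def2-TZVP//B3LYP-D3(BJ)/def2-SVP in the gas phase.

How far have the two forming bonds, C4-C2 and C9-C3, come at that transition state? The two forming bonds have made 22% of their change in bond order at the transition state, on average: by that measure (under 40% early, over 60% late) it is early; where it lies on the way, in per cent of the stretch, is another measure. Which of the two has moved on further there? C9-C3 is further along than C4-C2 at the transition state.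

And along the stretch as a whole, do C4-C2 and C9-C3 change together or one after the other? Along the path C9-C3 changes before C4-C2. In numbers, C9-C3 reaches half of its change at 23% of the stretch of the path in which the bonds change, and C4-C2 reaches half of its change at 65% of that stretch.

Then the bonds to look at are C4-C2 and C9-C3: at 99% of the stretch of the path in which the bonds change, the electronic energy at B3LYP-D3(BJ)/def2-SVP in the gas phase is 33.9 kcal/mol below the complex of the two partners, with C4-C2 at 1.63 Å (bond order 0.91), C9-C3 at 1.49 Å (0.96). The path goes on beyond the point at 99% of that stretch: the energy there is still 34.4 kcal/mol above the minimum at the product end of the path. For the step as a whole the calculation gives a reaction energy that comes to -68.3 kcal/mol between the minima at the two ends of the path, in electronic energy at B3LYP-D3(BJ)/def2-SVP in the gas phase.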